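`N#CC[C:1](CC#N)=[S+:9][O-:7].FC(F)(F)OC[C:3]#[CH:4]`

The bonds to be made are C1-C4 and O7-C3, and the reaction that calls for them is drawn as `N#CC[C:1](CC#N)=[S+:9][O-:7].FC(F)(F)OC[C:3]#[CH:4]>>N#CC[C:1]1(CC#N)[S:9][O:7][C:3](COC(F)(F)F)=[CH:4]1`. The step drawn here, read from left to right, is a 1,3-dipolar cycloaddition of a sulfine (a thiocarbonyl oxide) to an alkyne. The sulfine, `N#CC[C:1](CC#N)=[S+:9][O-:7]`, has a carbon, C1, that carries two cyanomethyl groups and is double-bonded to S9; S9 bears a formal positive charge and is singly bonded to O7, which bears a formal negative charge. The alkyne, `[CH:4]#[C:3]COC(F)(F)F`, ends in C4, which carries one hydrogen, and its triple bond runs to C3; C3 carries a methylene group, and that methylene is linked through an oxygen atom to a trifluoromethyl group. The product, `N#CC[C:1]1(CC#N)[CH:4]=[C:3](COC(F)(F)F)[O:7][S:9]1`, is one neutral molecule with a ring of five atoms, in the sequence C1, S9, O7, C3, C4. Of the two new bonds, C1-C4 joins the carbon end of the sulfine to the alkyne carbon with the hydrogen, and O7-C3 joins the oxygen end to the alkyne carbon with the methylene group. No bond is gone from the drawing. C1-S9 drops to a single bond, and C4-C3, triple in the alkyne, is a double bond in the ring. The formal charges on S9 and O7 are absent from the product. C1 has four single bonds in the ring compound: two to the cyanomethyl groups, one to S9 and one to C4. All energies are electronic energies in the gas phase; by reaction energy is meant the difference between the separate, relaxed molecules of the two sides; the geometries come from B3LYP-D3(BJ)/def2-SVP and stay the same at both levels. This step's reaction energy reads -68.2 kcal/mol at B3LYP-D3(BJ)/def2-SVP and -57.0 kcal/mol at ωB97M-V/def2-TZVP; that is a shift of +11.2 kcal/mol. In this class, with 679 steps counted, the median shift is +11.6 kcal/mol and eight of ten fall between +9.0 kcal/mol and +13.7 kcal/mol; among those counted, this step lies inside that span. With a further step of this class in hand, the reaction energy at ωB97M-V/def2-TZVP is estimated as the one at B3LYP-D3(BJ)/def2-SVP plus 11.6 kcal/mol, usually to within 2.6 kcal/mol, that span's farthest reach from its median; such a margin covers the move from one level to the other and says nothing of the error left at the second. Worked on this step, -68.2 kcal/mol plus 11.6 kcal/mol makes -56.6 kcal/mol, against -57.0 kcal/mol at ωB97M-V/def2-TZVP; the difference, 0.4 kcal/mol, is inside the margin.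

How often such an estimate holds was counted on some computed cases of the class; for further cases it may hold less often.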